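Reading this as someone who makes molecules, I start with the groups. In `C=[CH:1][C@@:5](C)(O)[C:3](N)=[O:8]` the carbon C5 carries four different groups: a vinyl group joined through C1, a methyl group, a hydroxyl group, and the amide carbon C3, which holds an amino group and the carbonyl oxygen O8. The vinyl group and the amide group are therefore neighbours on the same carbon. In `C=[CH:1][O:8]/[C:3](N)=[C:5](\C)O` the vinyl group is bonded to O8, and C5 has the methyl and hydroxyl groups and a double bond to C3, which still holds the amino group.

So the vinyl group moves from carbon to oxygen. The C5-C1 bond breaks and the new bond C1-O8 forms; C5-C3 rises to a double bond and C3-O8 drops to a single bond. At the saddle point the reacting atoms C1, C5, C3 and O8 form a ring of four atoms. The saddle point and the minima on both sides were optimised at B3LYP-D3(BJ)/def2-SVP in the gas phase; every other level here is a single point on those geometries. Whenever I read a barrier, I ask for the name of the level. How high is the saddle point above the starting material? How far does that number differ from level to level? And how do the two ends of the path stand against each other?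

For the energies that come next, the level is B3LYP-D3(BJ)/def2-SVP in the gas phase and the energies are given in electronic energy, unless something else is named; a barrier is counted from the minimum at the reactant end of the path. I take the shifts ahead of the barriers themselves. Two of the levels here differ in the dispersion term alone, and that term comes up now: at B3LYP-D3(BJ)/def2-SVP, in electronic energy, the D3(BJ) dispersion term moves the barrier, counted from the minimum at the reactant end of the path, by 0.7 kcal/mol, which counts as about the same. The other two levels each carry a different method and basis set. For the first of them, set against B3LYP-D3(BJ)/def2-SVP, M06-2X/def2-TZVP//B3LYP-D3(BJ)/def2-SVP raises the barrier, counted from the minimum at the reactant end of the path, by 2.3 kcal/mol, both in electronic energy in the gas phase. For the second, set against B3LYP-D3(BJ)/def2-SVP, ωB97M-V/def2-TZVP//B3LYP-D3(BJ)/def2-SVP raises the barrier, counted from the minimum at the reactant end of the path, by 1.7 kcal/mol, both in electronic energy in the gas phase.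

Now the barriers, in the same order of levels. The vinyl shift from C5 to O8 has a barrier in electronic energy above the minimum at the reactant end of the path at B3LYP-D3(BJ)/def2-SVP in the gas phase that comes to 84.6 kcal/mol. The first single point gives a barrier in electronic energy above the minimum at the reactant end of the path at B3LYP/def2-SVP//B3LYP-D3(BJ)/def2-SVP in the gas phase that comes to 83.9 kcal/mol. The second gives a barrier in electronic energy above the minimum at the reactant end of the path at M06-2X/def2-TZVP//B3LYP-D3(BJ)/def2-SVP in the gas phase that comes to 86.9 kcal/mol. The third gives a barrier in electronic energy above the minimum at the reactant end of the path at ωB97M-V/def2-TZVP//B3LYP-D3(BJ)/def2-SVP in the gas phase that comes to 86.3 kcal/mol.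

That leaves the two ends of the path. The two minima come with a 33.9 kcal/mol reaction energy in electronic energy between the minima at the two ends of the path at B3LYP-D3(BJ)/def2-SVP in the gas phase. The first single point gives a 32.4 kcal/mol reaction energy in electronic energy between the minima at the two ends of the path at B3LYP/def2-SVP//B3LYP-D3(BJ)/def2-SVP in the gas phase. The second gives a 32.7 kcal/mol reaction energy in electronic energy between the minima at the two ends of the path at M06-2X/def2-TZVP//B3LYP-D3(BJ)/def2-SVP in the gas phase. The third gives a 35.2 kcal/mol reaction energy in electronic energy between the minima at the two ends of the path at ωB97M-V/def2-TZVP//B3LYP-D3(BJ)/def2-SVP in the gas phase.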